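In `CC(C)(C)/[CH:9]=[N+:7](/C)[O-:2].FC(F)(F)[C:8]#[CH:4]>>CC(C)(C)[C@H:9]1[N:7](C)[O:2][CH:4]=[C:8]1C(F)(F)F`, two bonds have to be made and none broken: C9-C8 forms between the carbon end of the nitrone and the substituted carbon of the alkyne, and O2-C4 forms between the nitrone oxygen and the terminal carbon of the alkyne. The molecule that brings C9 is a nitrone: C9 carries one hydrogen and a tert-butyl group and is double-bonded to N7, and N7 bears a formal positive charge, a methyl group and O2, the oxygen with the formal negative charge. The other molecule is a terminal alkyne, in which C4 carries a hydrogen and C8 carries a trifluoromethyl group. With the two new bonds in place, C9-N7 drops to a single bond, and the triple bond C8-C4 drops to a double bond. The product is a neutral five-membered ring. In it, N7 and O2 carry no formal charge, and C9 is a stereocentre with four single bonds. For this reaction's class there is a card (a summary in numbers, counted over reactions of one class), made from 43 reactions that we computed ourselves; as drawn, each is a 1,3-dipolar cycloaddition of a nitrone to an alkyne; all of them pair a nitrone with a terminal alkyne; of each the card counts the path that bonds the substituted carbon of the alkyne to the carbon end of the dipole. Among the card's reactions the group on the nitrone's carbon and the group on the triple bond change; that is all in which they differ as drawn. Measured from the separated molecules, every barrier here is an electronic energy at ωB97M-V/def2-TZVP//B3LYP-D3(BJ)/def2-SVP in the gas phase. Eight of ten barriers of the card lie between 7.8 kcal/mol and 16.5 kcal/mol; the median is 9.8 kcal/mol. The card's test on itself: each member is left out in turn and given the median of the others; the mean absolute error is 2.6 kcal/mol, and 53% of the estimates lie within two kcal/mol. Left out in its turn, this reaction is given 9.6 kcal/mol. Computed, this reaction's barrier comes to 10.0 kcal/mol. That lies inside the span of the card's middle eight tenths. The estimate came out 0.4 kcal/mol too low, a miss smaller than the card's mean error of 2.6 kcal/mol. At the saddle point, C9-C8 spans 2.22 Å to 2.32 Å over the card's middle eight tenths, is estimated at 2.25 Å and calculated at 2.32 Å; O2-C4 spans 1.95 Å to 2.09 Å over the card's middle eight tenths, is estimated at 2.02 Å and calculated at 2.06 Å.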